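I start with what is drawn. The diene is `C[C:1]1=[CH:8][CH:6]=[CH:4]C1`, a five-membered ring with a methyl group on C1. C4 at the other end of the diene carries only hydrogen. The alkene is `[CH2:5]=[C:9](C#N)C#N`. Both cyano groups sit on C9, and C5 is a plain methylene end.

Now the bonds. C1-C5 forms. C4-C9 forms. C8-C6 rises to a double bond. C1-C8 drops to a single bond, C6-C4 drops to a single bond, C5-C9 drops to a single bond. The reacting atoms form a ring of six atoms at the saddle point. The product is the bicycle `C[C@@]12C=C[C@@H](C1)C(C#N)(C#N)C2`.

How high is the climb? The forecaster reasoned that the two cyano groups pull the alkene's frontier orbital down and that the methyl group pushes the diene's up. It thought that C1 and C5 would be the best-matched pair of carbons, which is probably mistaken, since the methyl group on C1 should make C4 the diene's more nucleophilic end and the better match for C5. The forecaster argued that charge transfer, an activated alkene and a diene already locked in its reactive shape should bring the barrier below that of an unactivated cycloaddition.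

How much energy comes out? The forecaster reasoned that trading pi bonds for two sigma bonds should release a lot of energy. It thought that the quaternary C9 and the methyl-bearing bridgehead would take a little of that away.

I need a convention: what follows is electronic energy at ωB97M-V/def2-TZVP on geometries from B3LYP-D3(BJ)/def2-SVP in the gas phase wherever nothing else is named, with each barrier counted from the separated molecules. For the climb I find a barrier of 6.8 kcal/mol in electronic energy above the separated molecules at ωB97M-V/def2-TZVP//B3LYP-D3(BJ)/def2-SVP in the gas phase. The blind forecast of 12.0 kcal/mol for the barrier in electronic energy above the separated molecules at ωB97M-V/def2-TZVP//B3LYP-D3(BJ)/def2-SVP in the gas phase came out 5.2 kcal/mol too high. On the energy released: the blind forecast of -33.0 kcal/mol for the reaction energy in electronic energy between the separate, relaxed molecules of the two sides at ωB97M-V/def2-TZVP//B3LYP-D3(BJ)/def2-SVP in the gas phase came out 0.8 kcal/mol too low, which counts as a hit.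

That was one kind of energy. I go on through the others. Zero-point energy comes next: going from electronic energy to electronic energy with zero-point energy at B3LYP-D3(BJ)/def2-SVP in the gas phase raises the barrier, counted from the separated molecules, by 1.8 kcal/mol. Then the thermal terms: going from electronic energy to enthalpy at B3LYP-D3(BJ)/def2-SVP in the gas phase raises the barrier, counted from the separated molecules, by 1.1 kcal/mol. Then the entropy term comes in: going from electronic energy to free energy (harmonic, 1 atm) at B3LYP-D3(BJ)/def2-SVP in the gas phase raises the barrier, counted from the separated molecules, by 14.8 kcal/mol. With it the same saddle point shows a barrier of 21.6 kcal/mol in free energy (harmonic, 1 atm) above the separated molecules at ωB97M-V/def2-TZVP//B3LYP-D3(BJ)/def2-SVP in the gas phase.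

Next, the soft vibrations. After Grimme, each vibration's entropy lies between that of a harmonic oscillator and that of a free rotor, the softer the vibration the closer to the rotor, while zero-point energy and enthalpy stay harmonic. Treated this way, I have a barrier of 22.0 kcal/mol in free energy (low modes after Grimme, 1 atm) above the separated molecules at ωB97M-V/def2-TZVP//B3LYP-D3(BJ)/def2-SVP in the gas phase. The standard state is what remains, and there I arrive at a barrier of 20.1 kcal/mol in free energy (low modes after Grimme, 1 M) above the separated molecules at ωB97M-V/def2-TZVP//B3LYP-D3(BJ)/def2-SVP in the gas phase.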